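How far does the barrier of a step like this one depend on the kind of calculation behind it, and what do I allow for on the next step of its kind?

Let us start with the drawing, `N[C:1](N[N:5](N)[CH:8]=O)=[O:7]>>N[C:1]1([O:7][CH:8]=O)N[N:5]1N`, and with what sits on the reacting atoms. C1 is a carbonyl carbon: it is doubly bonded to O7, and it carries an amino group and a nitrogen with one hydrogen, which links it to N5. N5 carries that linking nitrogen, an amino group of its own and the formyl carbon C8, so the reactant has three nitrogens in a row. C8 bears one hydrogen and a doubly bonded oxygen that has no bond change of its own in this step. The steps of its class are taken from two public data sets and computed anew: those in which the same pattern of bonds between the same elements forms, breaks and changes in order.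

Now for the molecule as a whole. One end of the reactant is a urea unit, made up of C1, O7 and the two nitrogens on C1. The other end is the formyl group on N5, and the linking nitrogen stands between N5 and C1. In this step N5-C8 breaks, and C8-O7 forms, so the formyl group passes from N5 to O7. N5-C1 forms as well, and C1-O7 drops to a single bond. At the saddle point C1, N5, C8 and O7 form a ring of four atoms.

The product, `N[N:5]1N[C:1]1(N)[O:7][CH:8]=O`, holds a new three-membered ring of C1, N5 and the linking nitrogen. C1 keeps its amino group and now bears O7 as the single-bonded oxygen of a formate ester, while N5 keeps its amino group.

On geometries from B3LYP-D3(BJ)/def2-SVP throughout: electronic energies in the gas phase, with barriers from the minimum at the reactant end of the path. This step's barrier reads 67.9 kcal/mol at M06-2X/def2-TZVP and 67.5 kcal/mol at ωB97M-V/def2-TZVP, a move by -0.4 kcal/mol. Of its class 96 steps are computed alike: for them that move has a median of -0.6 kcal/mol, and eight of ten lie between -2.4 kcal/mol and +0.5 kcal/mol: this step lies inside that span. A next step of this class computed alike: its barrier at M06-2X/def2-TZVP plus the class's median, give or take 1.8 kcal/mol, is what to expect at ωB97M-V/def2-TZVP: it held in eight of ten or more of these steps. For this step too the sum came within the allowance: 67.3 kcal/mol, 0.2 kcal/mol from its barrier at ωB97M-V/def2-TZVP; with nothing added the two barriers lie 0.4 kcal/mol apart; this step is one of the 96 steps counted.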